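`O=[N+]([O-])c1cccc([C:6]#[N+:8][O-:7])c1.C[C:3]#[CH:5]>>C[c:3]1[o:7][n:8][c:6](-c2cccc([N+](=O)[O-])c2)[cH:5]1`

`Fc1ccc([C:6]#[N+:8][O-:7])cc1.C[C:3]#[CH:5]>>C[c:3]1[o:7][n:8][c:6](-c2ccc(F)cc2)[cH:5]1`

Taken from left to right as drawn, each of the two reactions is a 1,3-dipolar cycloaddition of a nitrile oxide to an alkyne.

One group is all that changes between the two drawings: the aryl group on C6, a 3-nitrophenyl ring in the 3-nitrophenyl member and a 4-fluorophenyl ring in the 4-fluorophenyl member. On the left-hand side of each reaction stand two molecules. One is the nitrile oxide, where the aryl ring carries C6, C6 is triple-bonded to N8, and N8 is bonded to O7, with a formal plus charge on N8 and a formal minus charge on O7. The other is propyne, with a methyl group on C3, a triple bond from C3 to C5, and a hydrogen on C5. On the right-hand side stands one molecule, with a five-membered ring running O7, N8, C6, C5, C3 and back to O7. For both members the same bonds are new: C6-C5 forms and O7-C3 forms, and these two close the ring. The two triple bonds are gone, with C6-N8 and C5-C3 each a bond of the ring, and so are the formal charges on N8 and O7. The aryl ring sits directly on C6 on both sides, an atom whose bonds change. The part that differs lies out on that ring: in the 3-nitrophenyl member the nitro group stands meta to the link to C6, and in the 4-fluorophenyl member the fluorine stands para to it.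

Two reaction energies within 1.0 kcal/mol of each other are too close to call; otherwise the more negative one is named as the lower; only the medium changes; the reaction energies stay electronic and at B3LYP-D3(BJ)/def2-SVP; the four numbers rest on the structures optimised in the gas phase; one definition serves both members: right-hand side less left-hand side, taken between the separate, relaxed molecules of the two sides.

Taken in the gas phase, the reaction energy is -83.9 kcal/mol in the 3-nitrophenyl member's case and -82.0 kcal/mol in the 4-fluorophenyl member's; the two differ by 1.9 kcal/mol, with the 3-nitrophenyl member the lower.

In a conductor-like polarizable continuum model of acetonitrile, -81.7 kcal/mol is computed as the reaction energy of the 3-nitrophenyl member, -80.4 kcal/mol as that of the 4-fluorophenyl member; the two differ by 1.3 kcal/mol, with the 3-nitrophenyl member the lower.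

Run the 4-fluorophenyl member's reaction forwards and the 3-nitrophenyl member's backwards, on paper: the energy of that exchange is the 4-fluorophenyl member's reaction energy less the 3-nitrophenyl member's.

The 3-nitrophenyl member's reaction energy shifts by +2.2 kcal/mol between the gas phase and the conductor-like model of acetonitrile; the 4-fluorophenyl member's shifts by +1.6 kcal/mol; the difference between the two changes by 0.6 kcal/mol, from +1.9 kcal/mol to +1.3 kcal/mol.

Within the class (245 counted pairs from 172 reactions), 0.4 kcal/mol is the median size of a difference's change, 2.1 kcal/mol that of a reaction energy's shift; in eight pairs out of ten the change is 0.9 kcal/mol or less; a lower member can be named in the gas phase in 156 pairs: in the conductor-like model of acetonitrile the same member is lower in 139, the other in none, and the call is too close in 17; the pairs counted for the class include this pair.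

If a further pair from the class is to be judged, no correction is applied: the difference in the gas phase is taken over in the conductor-like model of acetonitrile, and eight times out of ten that misses by 0.9 kcal/mol or less; the ranking is kept in 139 of 156 ranked pairs; one reaction energy alone shifts by 2.1 kcal/mol in the median, at least double the 0.4 kcal/mol of a difference; what is measured is the change of medium, not the error of the continuum model.

This pair's own difference changes by 0.6 kcal/mol between the two settings, within the rule's 0.9 kcal/mol; and the 3-nitrophenyl member keeps the lower reaction energy from the gas phase to the conductor-like model of acetonitrile.

How often such an estimate holds was counted on some computed cases of the class; for further cases it may hold less often.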